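Question: which bonds must be made and broken in `C[C:3]#[N+:7][CH2-:6].C[C:5]#[C:1]c1ccccc1F>>C[C:3]1=[N:7][CH2:6][C:1](c2ccccc2F)=[C:5]1C`, and what barrier does this step carry?

The step drawn here, read from left to right, is a 1,3-dipolar cycloaddition of a nitrile ylide to an alkyne.

Two bonds have to be made, C3-C5 and C6-C1. The nitrile ylide has C3, N7 and C6 in a row: C3 carries a methyl group and a triple bond to N7, N7 carries the formal positive charge, and C6 is a methylene end with the formal negative charge. The alkyne has its triple bond at C5-C1; C5 carries a methyl group, and C1 carries a phenyl ring with fluorine on the ortho carbon. C3-C5 joins the two methyl-bearing carbons, and C6-C1 joins the methylene end to the aryl-bearing alkyne carbon. None of the drawn bonds is broken outright. The product holds a new five-membered ring of C3, N7, C6, C1 and C5, and it has no formal charges. In that ring C5-C1 is a double bond, and the carbon-nitrogen triple bond of the ylide is a double bond. C3 and C5 each bear a methyl group, C1 bears the fluorophenyl ring, and C6 bears two hydrogens.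

One level throughout, B3LYP-D3(BJ)/def2-SVP, gas phase, geometries and harmonic frequencies included; in this class two molecules meet at the saddle point; each barrier is taken from the separated molecules. No vibration is ever at rest; what all of them keep at absolute zero is the zero-point energy, and its change enters the barrier. This step's barrier: 5.5 kcal/mol in electronic energy, 6.3 kcal/mol with zero-point energy; the correction is +0.8 kcal/mol. +0.9 kcal/mol is the median correction over 167 of the class's steps, and +0.5 kcal/mol to +1.2 kcal/mol holds four in five of them; the step told here lies inside that range. An estimate for a further step of the class: its electronic barrier and 0.9 kcal/mol on top, give or take 0.4 kcal/mol; at least four counted steps in five bear that out. Checked on this step itself: 6.4 kcal/mol from the rule, 6.3 kcal/mol from the calculation, a distance of 0.1 kcal/mol, inside the margin.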